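`C/[N:5]=[CH:6]/[C:2](C(F)(F)F)=[CH:9]\[O:7][C:1](C)=O`

Two bonds concern you here, N5-C1 and O7-C1, and you read them off this reaction: `C/[N:5]=[CH:6]/[C:2](C(F)(F)F)=[CH:9]\[O:7][C:1](C)=O>>C[N:5](/[CH:6]=[C:2](/C(F)(F)F)[CH:9]=[O:7])[C:1](C)=O`. As drawn, from left to right, this step is a 1,5-shift of an acyl group from oxygen to nitrogen. What is the reactant? It is an enol acetate and an imine in one chain. Start at the acetyl group: its carbonyl carbon C1 sits on O7, and O7 sits on C9, a carbon bearing one hydrogen. C9 is joined by a double bond to C2. C2 bears the trifluoromethyl group and a single bond to C6, and C6 carries one hydrogen and a double bond to N5, the nitrogen with the methyl group. What changes? N5-C1 forms and O7-C1 breaks. Along the chain, C9-O7 rises to a double bond, C2-C9 drops to a single bond, C6-C2 rises to a double bond, and N5-C6 drops to a single bond. And what do you hold at the end? An enamide and an aldehyde: N5 is now an amide nitrogen bearing the acetyl group, and O7 is the aldehyde oxygen on C9. Both barriers are electronic energies in the gas phase, counted from the reactant at its lowest located minimum, on geometries from B3LYP-D3(BJ)/def2-SVP. This step's barrier reads 11.0 kcal/mol at B3LYP/def2-SVP and 8.0 kcal/mol at B3LYP-D3(BJ)/def2-SVP, a move by -3.0 kcal/mol. Its class, 146 steps computed alike, has a median of -3.3 kcal/mol for that change, with eight of ten from -4.8 kcal/mol to -0.8 kcal/mol: this step lies inside that span. What carries over to a next step computed alike is the barrier at B3LYP/def2-SVP plus the class's median, with an allowance of 2.5 kcal/mol, as an estimate of the barrier at B3LYP-D3(BJ)/def2-SVP: in the class itself that held for eight of ten or more of the steps. Taken as it is, this step's barrier at B3LYP/def2-SVP misses the one at B3LYP-D3(BJ)/def2-SVP by 3.0 kcal/mol; with the median added the sum reads 7.7 kcal/mol and misses by 0.3 kcal/mol: within the allowance. This step belongs to the 146 steps counted.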